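`CC(=O)/[CH:3]=[CH:6]/[C:7](C)(C)[O:5][C:4]#[N:1]`

Let us read the board. C7 carries two methyl groups and O5, C3 carries an acetyl group, and C3 and C6 are joined by the double bond, with C6 sitting between C3 and C7: `CC(=O)/[CH:3]=[CH:6]/[C:7](C)(C)[O:5][C:4]#[N:1]>>CC(=O)[C@H:3]([CH:6]=[C:7](C)C)[N:1]=[C:4]=[O:5]`. On the left, O5 links C7 to C4, and C4 ends in N1 as a cyano group. On the right, N1 stands on C3, C4 sits between N1 and O5, and the double bond lies between C6 and C7. So N1-C3 forms and O5-C7 breaks. C6-C3 drops to a single bond, N1-C4 drops to a double bond, C7-C6 rises to a double bond, and C4-O5 rises to a double bond. The step drawn here, read from left to right, is a [3,3]-sigmatropic rearrangement of an allylic cyanate or thiocyanate to an isocyanate or isothiocyanate.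

What should we make of these groups? The forecaster reasoned that the two methyl groups on C7 would ease the cleavage of O5-C7 by cationic character at C7. The forecaster argued that N1 would be a weak nucleophile, so N1-C3 should lag behind O5-C7. Even so, the forecaster mistakenly held that the acetyl group on C3 should make that carbon receptive to N1, though in an enone the electrophilic end of the alkene is the far carbon, here C6. The forecaster expected the methyl groups and the acetyl group to activate the step together. The forecaster judged that cyanate going to isocyanate would be strongly downhill and that the saddle should sit central. One transition state should carry the whole step in one continuous stage, with no intermediate along the way.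

Turning to the calculation, the setting, unless another is named: electronic energy, B3LYP-D3(BJ)/def2-SVP, the gas phase, with a barrier measured from the minimum at the reactant end of the path. The bond orders are of Wiberg's kind, in the IAO basis.

Our eyes go to N1-C3 and O5-C7: once 1% of the stretch of the path in which the bonds change lies behind, the electronic energy at B3LYP-D3(BJ)/def2-SVP in the gas phase has come to 4.1 kcal/mol above the minimum at the reactant end of the path; N1-C3 measures 2.86 Å (bond order 0.01), O5-C7 measures 1.58 Å (0.72).

Where does the transition state lie? The transition state comes at 34% of the stretch of the path in which the bonds change. The blind forecast that the transition state would be central holds: judged by how far the bond changes have come at the transition state, 40% on average (under 40% early, over 60% late), the transition state is central; the per cent of the stretch says where it lies on the way, which is another measure.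

How high is the saddle? The climb comes out as a barrier of 15.9 kcal/mol in electronic energy above the minimum at the reactant end of the path at ωB97M-V/def2-TZVP//B3LYP-D3(BJ)/def2-SVP in the gas phase. Next to it stands a barrier of 9.3 kcal/mol in electronic energy above the minimum at the reactant end of the path at B3LYP-D3(BJ)/def2-SVP in the gas phase. The blind forecast of 22.0 kcal/mol for the barrier in electronic energy above the minimum at the reactant end of the path at B3LYP-D3(BJ)/def2-SVP in the gas phase came out 12.7 kcal/mol too high.

Do N1-C3 and O5-C7 change together, or one after the other? The blind forecast that O5-C7 would change before N1-C3 along the path holds: along the path N1-C3 lags behind O5-C7. O5-C7 has made half of its change by 24% of the stretch of the path in which the bonds change, and N1-C3 has made half of its change by 69% of that stretch. The blind forecast that the path would run in one stage holds: the path runs in one stage.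

We return to N1-C3 and O5-C7: once 97% of the stretch of the path in which the bonds change lies behind, the electronic energy at B3LYP-D3(BJ)/def2-SVP in the gas phase has come to 13.4 kcal/mol below the minimum at the reactant end of the path; N1-C3 measures 1.54 Å (bond order 0.85), O5-C7 measures 2.78 Å (0.01).

At 97% of that stretch the path is not yet at its end: the energy there lies 12.1 kcal/mol above the minimum at the product end of the path. We find a reaction energy that comes to -25.5 kcal/mol in electronic energy between the minima at the two ends of the path at B3LYP-D3(BJ)/def2-SVP in the gas phase.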